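The step as drawn: `O=[N+]([O-])c1ccc([CH2:4]/[CH:5]=[CH:9]\[CH:3]=[CH2:1])cc1>>O=[N+]([O-])c1ccc(/[CH:4]=[CH:5]/[CH:9]=[CH:3]\[CH3:1])cc1`. The step drawn here, read from left to right, is a [1,5]-sigmatropic hydrogen shift.

The bond to make is H4-C1 and the bond to break is H4-C4. H4 is bound to one end of a chain of five carbons on the left and to the other end on the right, and that chain runs C4, C5, C9, C3, C1. In the reactant, C4 is a methylene carbon: it bears H4, a second hydrogen, the benzene ring and C5. C5-C9 is a double bond, drawn cis, with C4 and C3 on the same side of it. C9-C3 is a single bond and C3-C1 is a double bond, with C1 a terminal methylene carrying two hydrogens. C5, C9 and C3 bear one hydrogen each.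

The six-membered aromatic ring hangs on C4 and carries a nitro group in the para position, with a formal plus charge on nitrogen and a formal minus charge on one oxygen. No bond of the ring or of the nitro group is among those that change.

The chain has to reorganise along with the hydrogen. C4-C5 rises to a double bond, C5-C9 drops to a single bond, C9-C3 rises to a double bond, and C3-C1 drops to a single bond.

New in the product is a methyl group at C1, which now bears three hydrogens. C4 keeps one hydrogen, and its new double bond to C5 is drawn trans and stands directly on the aromatic ring, while the new double bond C9-C3 is drawn cis.

Both barriers count from the reactant at its lowest located minimum, at B3LYP-D3(BJ)/def2-SVP in the gas phase, with geometries and harmonic frequencies of that level; in this class one molecule passes through the saddle point. Vibrations keep half a quantum each even at absolute zero: the zero-point energy; its change on the way to the saddle point goes into the barrier. 30.7 kcal/mol in electronic energy, 27.9 kcal/mol with zero-point energy: a correction of -2.8 kcal/mol. In the 610 reactions counted for this class the median correction is -3.0 kcal/mol, four in five from -3.5 kcal/mol to -2.4 kcal/mol. What to try on a further reaction of the class: take off 3.0 kcal/mol, allow a margin of 0.6 kcal/mol; at least four cases in five stayed inside that. Here: 27.7 kcal/mol with the median correction, 27.9 kcal/mol by the calculation: 0.2 kcal/mol apart, inside the margin.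

How often such an estimate holds was counted on some computed cases of the class; for further cases it may hold less often.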